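`N#CC[C:3]#[N+:2][S-:7].COC(=O)[C:4](SC)=[CH2:5]`

The bonds to make are C3-C4 and S7-C5, in `N#CC[C:3]#[N+:2][S-:7].COC(=O)[C:4](SC)=[CH2:5]>>COC(=O)[C@@:4]1(SC)[C:3](CC#N)=[N:2][S:7][CH2:5]1`. No bond breaks outright. C4-C5 drops to a single bond. C3-N2 is drawn triple on the left and double on the right.

I read the left side atom by atom. S7 is drawn with a minus sign and N2 with a plus sign. N2 sits between S7 and C3, so the reacting chain runs S7, N2, C3. C3 also carries a methylene that bears the cyano group. The cyano group appears unchanged on both sides, so I set it aside.

Now the other molecule. C4 and C5 are the two alkene carbons. C4 holds the ester group and the methylsulfanyl group. C5 is the methylene end. So C3 joins the substituted carbon, and S7 joins the methylene end.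

I check that on the right side. The product as drawn has a five-membered ring. I walk round it: C4, C3, N2, S7, C5, back to C4. C4 now has four neighbours, and S7 has two. The plus and minus signs are gone.

As drawn, from left to right, this step is a 1,3-dipolar cycloaddition of a nitrile sulfide to an alkene.

That settles the drawing. Now I write down what is open. Where on the path does the transition state lie? How high is it? Do the two new bonds change together or one after the other? What is the shape of the path as a whole? I take these in turn and walk from the reactant end.

I fix my terms here. Barriers are counted from the complex of the two partners; unless something else is named they are given in electronic energy, in the gas phase, at B3LYP-D3(BJ)/def2-SVP. Charges are IAO charges and bond orders are Wiberg bond orders in the IAO basis.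

Position comes next. In the calculation, the transition state comes at 40% of the stretch of the path in which the bonds change. Judged by how far the bond changes have come, the transition state is early.

Now the height. The climb comes out as an 8.6 kcal/mol barrier in electronic energy above the complex of the two partners at B3LYP-D3(BJ)/def2-SVP in the gas phase. Beside it stands a 10.0 kcal/mol barrier in electronic energy above the complex of the two partners at ωB97M-V/def2-TZVP//B3LYP-D3(BJ)/def2-SVP in the gas phase.

Now I look at the atoms on the path. The two contacts to watch are C3-C4 and S7-C5, each with its length and its bond order. 40% into the stretch of the path in which the bonds change, the electronic energy at B3LYP-D3(BJ)/def2-SVP in the gas phase stands at 8.6 kcal/mol above the complex of the two partners; C3-C4 is 2.32 Å long (bond order 0.23), S7-C5 is 2.54 Å long (0.36).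

I move on to the closing part of the stretch. Same two bonds, same two readings. 97% into that stretch the energy stands at -24.1 kcal/mol; C3-C4 is 1.62 Å long (bond order 0.89), S7-C5 is 2.03 Å long (0.91). The point at 97% of that stretch is not the path's end: its energy stands 9.5 kcal/mol above the minimum at the product end of the path. The calculation gives a reaction energy of -33.6 kcal/mol in electronic energy between the minima at the two ends of the path at B3LYP-D3(BJ)/def2-SVP in the gas phase.

Do the two new bonds change together or one after the other? C3-C4 reaches half of its change at 59% of the stretch of the path in which the bonds change. S7-C5 reaches half of its change at 52% of that stretch.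

And the shape of the path as a whole? The path has a single stage. For steps of this kind the more reliable ωB97M-V/def2-TZVP puts the reaction energy about 10 kcal/mol lower than B3LYP-D3(BJ)/def2-SVP does, which would make it about -44 kcal/mol for this step.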